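`C[C@H:9]1[NH:10][C:8](=[O:2])[C@H:5]1[CH3:4]`

A: Start with the bonds. O2-H4 forms, C4-H4 breaks, and C9-C5 breaks. The whole step is `C[C@H:9]1[NH:10][C:8](=[O:2])[C@H:5]1[CH3:4]>>C[CH-:9][NH:10][C:8]([OH:2])=[CH:5][CH2+:4]`.

B: Then the four-membered ring of `C[C@@H]1C(=O)N[C@@H]1C` opens?

A: Yes. That ring holds C9, N10, C8 and C5, so it opens once the link from C9 to C5 is gone. H4 sits on the methyl carbon C4, which hangs on C5, and it moves to the carbonyl oxygen O2.

B: And the drawn product?

A: It is `[CH2+:4][CH:5]=[C:8]([OH:2])[NH:10][CH-:9]C`, an open chain. O2 carries the former H4 as a hydroxyl group. C8-O2 drops to a single bond, and C8-C5 rises to a double bond. The drawing puts a formal positive charge on C4 and a formal negative charge on C9.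

B: How are the reacting atoms arranged at the saddle point?

A: They form a ring of seven atoms there.

B: At which level were the geometries found?

A: The saddle point and the minima on both sides were optimised at B3LYP-D3(BJ)/def2-SVP. Every other level is a single point on those geometries.

B: Then my questions are these. How high is the barrier at the geometry's own level? What do the other functionals give? By how much does the number move from level to level?

A: The convention comes before any energy: what follows is electronic energy at B3LYP-D3(BJ)/def2-SVP in the gas phase wherever nothing else is named, with each barrier counted from the minimum at the reactant end of the path.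

B: Now the barriers, one functional after another.

A: The calculation gives this for the climb: on the geometries optimised at B3LYP-D3(BJ)/def2-SVP, the saddle point's and those of the minima on both sides, the barrier in electronic energy above the minimum at the reactant end of the path in the gas phase comes to 85.7 kcal/mol at B3LYP/def2-SVP, 85.5 kcal/mol at M06-2X/def2-TZVP, 87.1 kcal/mol at ωB97M-V/def2-TZVP and 85.8 kcal/mol at B3LYP-D3(BJ)/def2-SVP.

B: What does the dispersion term do to it?

A: As for that term, at B3LYP-D3(BJ)/def2-SVP, in electronic energy, the D3(BJ) dispersion term moves the barrier, counted from the minimum at the reactant end of the path, by 0.1 kcal/mol, which counts as about the same.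

B: And the reaction energy?

A: At the geometry's own level the calculation gives a reaction energy of 52.3 kcal/mol in electronic energy between the minima at the two ends of the path at B3LYP-D3(BJ)/def2-SVP in the gas phase.

B: What about the other three?

A: Next stands a reaction energy of 51.8 kcal/mol in electronic energy between the minima at the two ends of the path at B3LYP/def2-SVP//B3LYP-D3(BJ)/def2-SVP in the gas phase. Then comes a reaction energy of 55.0 kcal/mol in electronic energy between the minima at the two ends of the path at M06-2X/def2-TZVP//B3LYP-D3(BJ)/def2-SVP in the gas phase. The remaining one is a reaction energy of 61.8 kcal/mol in electronic energy between the minima at the two ends of the path at ωB97M-V/def2-TZVP//B3LYP-D3(BJ)/def2-SVP in the gas phase.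

B: Back to the barrier. What are the shifts against the geometry's own level, in the same order?

A: For one of the two, going from B3LYP-D3(BJ)/def2-SVP to M06-2X/def2-TZVP//B3LYP-D3(BJ)/def2-SVP, in electronic energy in the gas phase, moves the barrier, counted from the minimum at the reactant end of the path, by 0.2 kcal/mol, which counts as about the same.

B: And for the other?

A: There, going from B3LYP-D3(BJ)/def2-SVP to ωB97M-V/def2-TZVP//B3LYP-D3(BJ)/def2-SVP, in electronic energy in the gas phase, raises the barrier, counted from the minimum at the reactant end of the path, by 1.3 kcal/mol.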